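I start from the drawing: `Clc1ccc([C:2](=[O:1])[CH2:7][B:4]2OCCCO2)cc1>>Clc1ccc([C:2]([O:1][B:4]2OCCCO2)=[CH2:7])cc1`. As drawn, from left to right, this step is a 1,3-shift of boron from carbon to oxygen in an alpha-boryl ketone.

The forecaster thought of boron sliding across the three atoms C7, C2 and O1, with nothing external taking part. I read the same drawing slowly. B4 is bonded to C7 and to two ring oxygens. That ring has six atoms. C7 is joined to C2, and C2 carries O1 as a carbonyl oxygen, along with the para-chlorophenyl ring. On the right side, B4 is bonded to O1, and C2 and C7 share a double bond. So B4-O1 forms and B4-C7 breaks. C7-C2 rises to a double bond, and C2-O1 drops to a single bond.

The forecaster reasoned that a boron-oxygen bond should be far stronger than a boron-carbon bond. It reasoned that the new carbon-carbon double bond would also gain conjugation with the aryl ring. The forecaster expected an appreciably exothermic step, and that should place the transition state toward the reactant side. The forecaster argued that the two ring oxygens would donate into the empty boron orbital. That donation should make boron less eager to accept the lone pair of O1, and it should also strengthen the bond to C7. The forecaster concluded that this would pull the geometry toward symmetry, so the transition state should be central. The forecaster pictured boron bridging C7 and O1, with each partial bond stretched. It expected the bond to oxygen to be the shorter of the two. The forecaster judged that the barrier would be accessible but not trivial.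

I have all of that in front of me. Now I go item by item.

First check: is this a saddle point? The optimised structure has a single imaginary frequency of 377i cm-1.

I take the bond that must break. The calculation has B4-C7 measuring 1.58 Å at the reactant end of the path, and then B4-C7 measuring 1.82 Å at the transition state. The forecast of 2.00 Å for B4-C7 proved 0.18 Å too long.

Now the bond that must form. It ends as B4-O1 measuring 1.37 Å at the product end of the path, and on the way there I find B4-O1 measuring 1.57 Å at the transition state. The forecast of 1.80 Å for B4-O1 proved 0.23 Å too long.

I look at the imaginary mode next. Of the stretching of the two forming and breaking bonds in the imaginary mode, B4-C7 makes up 77%.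

Then I want to know how far each bond has come. For that question, by bond order is meant the Wiberg bond order in the IAO basis, by charge the IAO charge, at B3LYP-D3(BJ)/def2-SVP. Around boron I find B4-O1 with a bond order of 0.65 at the transition state and B4-C7 with a bond order of 0.60. Inside the C7-C2-O1 frame I find C7-C2 with a bond order of 1.20 and C2-O1 with a bond order of 1.38.

I turn to the charges, atom by atom. Boron comes with B4 with a charge of 0.49 e at the reactant end of the path and B4 with a charge of 0.53 e at the transition state. The carbonyl oxygen comes with O1 with a charge of -0.42 e at the reactant end of the path and O1 with a charge of -0.35 e at the transition state. The carbon that boron leaves comes with C7 with a charge of -0.45 e at the reactant end of the path and C7 with a charge of -0.49 e at the transition state.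

How far along is each bond, then? B4-O1 has covered 61% of the way to its product bond order, and B4-C7 has covered 36% of the way to its product bond order. At the transition state, B4-C7 is less advanced than B4-O1. On average the two forming and breaking bonds stand at 48% of their change in bond order at the transition state, with a synchronicity of 0.75 at the transition state. The blind forecast that the transition state would be central holds: this is a central transition state.

Energies remain, and I fix the terms for them now. Here the level is PBE0-D3(BJ)/def2-TZVP//B3LYP-D3(BJ)/def2-SVP in the gas phase, energies are told in electronic energy and a barrier is measured from the minimum at the reactant end of the path, save where something else is named. The step carries a -8.4 kcal/mol reaction energy at PBE0-D3(BJ)/def2-TZVP//B3LYP-D3(BJ)/def2-SVP in the gas phase, in electronic energy, between the minima at the two ends of the path.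

I ask what a continuum does to the climb. Going from the gas phase to the SMD (solvation model based on density) continuum model of acetonitrile at B3LYP-D3(BJ)/def2-SVP, in electronic energy, moves the barrier, counted from the reactant at its lowest located minimum, by 0.6 kcal/mol: the two values count as about the same. The other medium comes next: going from the gas phase to the SMD (solvation model based on density) continuum model of toluene at B3LYP-D3(BJ)/def2-SVP, in electronic energy, moves the barrier, counted from the reactant at its lowest located minimum, by 0.5 kcal/mol: the two values count as about the same.

Now the climb itself, and I commit to one last reading. Level after level on the same structures (the saddle point and the minima on both sides, from B3LYP-D3(BJ)/def2-SVP), the barrier in electronic energy above the minimum at the reactant end of the path in the gas phase reads 26.1 kcal/mol at B3LYP-D3(BJ)/def2-SVP, 26.6 kcal/mol at B3LYP/6-31G(d), 26.7 kcal/mol at B3LYP-D3(BJ)/6-31G(d), 26.5 kcal/mol at ωB97X-D/def2-TZVP and 23.9 kcal/mol at PBE0-D3(BJ)/def2-TZVP. The blind forecast of 21.0 kcal/mol for the barrier in electronic energy above the minimum at the reactant end of the path at PBE0-D3(BJ)/def2-TZVP//B3LYP-D3(BJ)/def2-SVP in the gas phase proved 2.9 kcal/mol too low.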